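How high is the barrier in `C[S:4]CC1OCCO1.C1C[CH:8]([Br:3])C1>>C[S@@+:4](CC1OCCO1)[CH:8]1CCC1.[Br-:3]`, and what does its transition state look like?

The forecaster pictured a neutral sulfur attacking C8 from the side opposite the bromine, with a cation and a bromide anion as the result. As drawn, from left to right, this step is a bimolecular alkylation of a sulfide by an alkyl halide to a sulfonium salt. Partner A is `C[S:4]CC1OCCO1`, which bears S4, and partner B is `[Br:3][CH:8]1CCC1`, which bears Br3 and C8. In partner A the sulfur carries a methyl group and a methylene that leads to a five-membered ring with two oxygens. Partner B is a four-membered carbon ring with the bromine on one of its carbons.

Let us follow the reasoning from these structures alone. The forecaster reasoned that a soft and polarizable sulfur would suit a carbon-bromine bond. It thought that the two ring oxygens would dampen the sulfur lone pair slightly. The forecaster argued that a secondary carbon would be slower to react than a primary one. It reasoned that the transition state would want C8 to become roughly trigonal and that the small ring would pin the angle there. That extra cost should push the barrier above that of an open-chain secondary bromide. A good leaving group like bromide should keep the barrier from becoming prohibitive. The forecaster inferred one figure for the barrier from these points.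

The forecaster reasoned that the charge created on the product side should pull the transition state toward products. It argued that the continuum would stabilize the growing charges and that this should keep the transition state from being strongly late. The forecaster concluded that the transition state should be central. It expected that C8-Br3 would be stretched at that point and that S4-C8 would still be long.

Now let us turn to the calculation. Energies are given in electronic energy at B3LYP-D3(BJ)/ma-def2-SVP (with p functions on hydrogen) in a conductor-like polarizable continuum model of acetonitrile, unless something else is named, and a barrier is counted from the separated molecules; the geometries were optimised in that medium too. The path has a single stage, and the saddle point has a single imaginary frequency of 320i cm-1.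

Take the height of the climb next. One value is a barrier in electronic energy above the separated molecules at B3LYP-D3(BJ)/def2-TZVP//B3LYP-D3(BJ)/ma-def2-SVP (with p functions on hydrogen) in a conductor-like polarizable continuum model of acetonitrile that comes to 15.1 kcal/mol. Another is a barrier in electronic energy above the separated molecules at M06-2X/def2-TZVP//B3LYP-D3(BJ)/ma-def2-SVP (with p functions on hydrogen) in a conductor-like polarizable continuum model of acetonitrile that comes to 20.9 kcal/mol. A third is a barrier in electronic energy above the separated molecules at PBE0-D3(BJ)/def2-TZVP//B3LYP-D3(BJ)/ma-def2-SVP (with p functions on hydrogen) in a conductor-like polarizable continuum model of acetonitrile that comes to 19.3 kcal/mol. The value this answer uses is a barrier in electronic energy above the separated molecules at B3LYP-D3(BJ)/ma-def2-SVP (with p functions on hydrogen) in a conductor-like polarizable continuum model of acetonitrile that comes to 13.7 kcal/mol. The blind forecast of 27.0 kcal/mol for the barrier in electronic energy above the separated molecules at B3LYP-D3(BJ)/ma-def2-SVP (with p functions on hydrogen) in a conductor-like polarizable continuum model of acetonitrile came out 13.3 kcal/mol too high.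

How much does the medium do? Going from the gas phase to a conductor-like polarizable continuum model of acetonitrile at B3LYP-D3(BJ)/ma-def2-SVP (with p functions on hydrogen), both on the geometries optimised in a conductor-like polarizable continuum model of acetonitrile, in electronic energy, lowers the barrier, counted from the separated molecules, by 6.3 kcal/mol. For the whole step the calculation has a reaction energy in electronic energy between the separate, relaxed molecules of the two sides at B3LYP-D3(BJ)/ma-def2-SVP (with p functions on hydrogen) in a conductor-like polarizable continuum model of acetonitrile that comes to -9.2 kcal/mol.

Now look at the bond that must break. It starts as C8-Br3 at 1.99 Å at the reactant end of the path. The saddle point has C8-Br3 at 2.74 Å at the transition state. The forecast of 2.52 Å for C8-Br3 came out 0.22 Å too short.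

The new bond finishes as S4-C8 at 1.82 Å at the product end of the path. The saddle point has S4-C8 at 2.65 Å at the transition state. The forecast of 2.42 Å for S4-C8 came out 0.23 Å too short.

Which way does the charge travel? The gap from the HOMO of partner B to the LUMO of partner A at B3LYP-D3(BJ)/ma-def2-SVP (with p functions on hydrogen), 7.9 eV, is larger than the gap from the HOMO of partner A to the LUMO of partner B at B3LYP-D3(BJ)/ma-def2-SVP (with p functions on hydrogen), 5.8 eV. Charges are IAO charges and bond orders are Wiberg bond orders in the IAO basis. On the bromine the calculation has Br3 with a charge of -0.15 e at the reactant end of the path and Br3 with a charge of -0.74 e at the transition state. On the sulfur it has S4 with a charge of 0.04 e at the reactant end of the path and S4 with a charge of 0.22 e at the transition state. Partner A has given up 0.25 e of charge at the transition state, and partner B has taken up 0.25 e of charge at the transition state.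

Last comes the look of the transition state. The optimised structure has S4-C8 with a bond order of 0.30 at the transition state and C8-Br3 with a bond order of 0.33. S4-C8 has made 32% of its change in bond order, and C8-Br3 has made 66% of its change in bond order. At the transition state, C8-Br3 is further along than S4-C8. On average the two forming and breaking bonds stand at 49% of their change in bond order at the transition state. The blind forecast that the transition state would be central holds: this is a central transition state.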